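`C[C:4]1=[CH:8]C[CH:2]=[CH:1]1.O=C[C:3](Cl)=[CH2:7]>>C[C:4]1=[CH:1][C@H:2]2C[C@@H:8]1[C@:3](Cl)(C=O)[CH2:7]2`

`Cl[C:4]1=[CH:8]C[CH:2]=[CH:1]1.O=C[C:3](Cl)=[CH2:7]>>O=C[C@@:3]1(Cl)[C@H:8]2C[C@H:2]([CH:1]=[C:4]2Cl)[CH2:7]1`

One class holds both reactions shown: taken from left to right as drawn, either one is a Diels-Alder reaction.

In the methyl member and the chloro member alike, one molecule on the left-hand side is the same alkene: C3 carries a chlorine atom and a formyl group, C7 is its methylene end, and C3-C7 is its double bond. The other molecule on the left is in each case a five-membered carbon ring, with double bonds C8-C4 and C1-C2 and a methylene carbon between C8 and C2. The right-hand side is in each case one bicyclic molecule, in which that methylene carbon bridges C8 and C2. This molecule has two bonds that the left-hand side lacks, C8-C3 and C2-C7, and they close a six-membered ring of C1, C2, C7, C3, C8 and C4. C8-C4, C1-C2 and C3-C7 each drop to a single bond, and C4-C1 rises to a double bond. The one group that is changed is a methyl group in the methyl member and a chlorine atom in the chloro member. On both sides it is bonded directly to C4, an atom whose ring bonds change. C4 is adjacent to C8, one end of the new bond C8-C3.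

Right-hand side less left-hand side, taken between the separate, relaxed molecules of the two sides: that is either member's reaction energy; the four numbers rest on the structures optimised at B3LYP-D3(BJ)/def2-SVP; what is compared throughout is the electronic reaction energy in the gas phase; two reaction energies within 1.0 kcal/mol of each other are too close to call; otherwise the more negative one is named as the lower.

At M06-2X/def2-TZVP, -29.6 kcal/mol is computed as the reaction energy of the methyl member, -28.3 kcal/mol as that of the chloro member; the difference comes to 1.3 kcal/mol, and the lower value belongs to the methyl member.

The methyl member's reaction energy at ωB97M-V/def2-TZVP amounts to -32.7 kcal/mol, the chloro member's to -31.4 kcal/mol, so that the methyl member lies 1.3 kcal/mol lower.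

Run the chloro member's reaction forwards and the methyl member's backwards, on paper: the energy of that exchange is the chloro member's reaction energy less the methyl member's.

As the level changes, the methyl member's reaction energy shifts by -3.1 kcal/mol, the chloro member's by -3.1 kcal/mol; the difference is +1.3 kcal/mol both times: unchanged to the tenth.

For this class the count runs over 3,579 pairs, which draw on 3,823 reactions: the median shift of a reaction energy is 2.6 kcal/mol in size, the median change of a difference 0.2 kcal/mol; eight in ten differences change by 0.4 kcal/mol or less; of 2,149 pairs with a lower member at M06-2X/def2-TZVP, that member is still the lower at ωB97M-V/def2-TZVP in 2,058, the other one in none, and the call is too close in 91; that count includes this pair.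

On a further pair from this class, the difference at M06-2X/def2-TZVP serves as the estimate at ωB97M-V/def2-TZVP, to within 0.4 kcal/mol eight times out of ten; in 2,058 of the 2,149 ranked pairs the lower member stays the same; single reaction energies are shifted at least twice as much, 2.6 kcal/mol against 0.2 kcal/mol in the median; what is measured is the change of level, not the error of either level.

The rule holds exactly here: the difference is the same to the tenth at both settings; the ranking is the same both times: the methyl member lies lower at M06-2X/def2-TZVP and at ωB97M-V/def2-TZVP.

How often such an estimate holds was counted on some computed cases of the class; for further cases it may hold less often.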